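Notes to self on the methoxy shift in `COCNC#N`. The forecaster could see the drawn structures, the list of bonds that change, the level and the medium. It saw no number from the calculation: no length, no bond order, no energy.

The step as drawn is `C[O:4][CH2:1][NH:5][C:9]#N>>[NH:5]=[CH2:1].C[O:4][C:9]#N`. The methoxy oxygen O4 leaves the methylene carbon C1 and ends up on the cyano carbon C9. In bond terms: O4-C9 forms, N5-C9 breaks, C1-O4 breaks. The products are `[CH2:1]=[NH:5]` and `C[O:4][C:9]#N`. The reacting atoms C1, O4, C9 and N5 close a ring of four atoms at the saddle point.

Now the forecast, retold briefly. The forecaster reasoned that a four-membered arrangement of reacting atoms would by itself push the barrier up. It thought the lone pair on N5 could push toward C1 as O4 departs, so that the cleavage of C1-O4 should cost less than a plain homolysis. The forecaster argued that the same lone pair would be shared with the cyano group, so that N5-C9 should resist stretching until O4 has begun to bond to C9. From that it expected C1-O4 to be long at the saddle point, and it expected N5-C9 to be stretched only moderately. The barrier was expected above that of ordinary polar substitutions yet below that of a simple homolysis. With breaking advanced on one side and only starting on the other, the forecaster judged that the saddle point should lie midway.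

On to the optimised geometry, taking the departing oxygen to start with. The reactant minimum has C1-O4 measuring 1.39 Å at the reactant end of the path, and the saddle point has C1-O4 measuring 2.15 Å at the transition state. For this bond, the forecast of 2.05 Å for C1-O4 came out 0.10 Å too short, which counts as a hit. Next the bond from the nitrogen to the cyano carbon: the path starts with N5-C9 measuring 1.34 Å at the reactant end of the path and reaches N5-C9 measuring 1.44 Å at the transition state. The forecast of 1.65 Å for N5-C9 came out 0.21 Å too long. The new bond appears as O4-C9 measuring 1.78 Å. The saddle point carries a single imaginary frequency of 405i cm-1.

How far has each bond come? A convention is needed here: bond orders are Wiberg bond orders in the IAO basis and charges are IAO charges, at B3LYP-D3(BJ)/def2-SVP. In these terms C1-O4 has covered 68% of the way to its product bond order at the transition state, and O4-C9 has covered 37% of the way to its product bond order. For the third bond, N5-C9 has covered 24% of the way to its product bond order. The fourth ring bond shows up as C1-N5 with a bond order of 1.55. As an overall figure, on average the three forming and breaking bonds stand at 43% of their change in bond order. Regarding where the saddle point lies along the path, the blind forecast that the transition state would be central holds: the transition state is central.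

Now the energies. Their convention: barriers are counted from the minimum at the reactant end of the path; unless something else is named they are given in electronic energy, in the gas phase, at ωB97M-V/def2-TZVP//B3LYP-D3(BJ)/def2-SVP. Going across the three functionals, the barrier in electronic energy above the minimum at the reactant end of the path in the gas phase, always with the saddle point and the minima on both sides as optimised at B3LYP-D3(BJ)/def2-SVP, comes to 74.8 kcal/mol at B3LYP-D3(BJ)/def2-SVP, 82.1 kcal/mol at M06-2X/def2-TZVP and 77.9 kcal/mol at ωB97M-V/def2-TZVP. The two ends of the path are separated by a reaction energy of 25.2 kcal/mol in electronic energy between the minima at the two ends of the path at ωB97M-V/def2-TZVP//B3LYP-D3(BJ)/def2-SVP in the gas phase. The climb to keep in mind is a 77.9 kcal/mol barrier in electronic energy above the minimum at the reactant end of the path at ωB97M-V/def2-TZVP//B3LYP-D3(BJ)/def2-SVP in the gas phase. On that height, the blind forecast of 40.0 kcal/mol for the barrier in electronic energy above the minimum at the reactant end of the path at ωB97M-V/def2-TZVP//B3LYP-D3(BJ)/def2-SVP in the gas phase came out 37.9 kcal/mol too low.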